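The forecaster had before it the drawn structures, the list of bonds that change, and the level and medium of the calculation; it had no energy, no distance and no bond order. The reactant is `[H]/N=[C:4](\[CH:3]=[O:5])[C:2](C)(C)[CH3:8]`, in which the quaternary carbon C2 carries three methyl groups and is joined to the imine carbon C4, which in turn bears the aldehyde carbon C3 with its oxygen O5. The products are `[CH2:8]=[C:2](C)C` and `N=[C:4]=[CH:3][OH:5]`. Read off the drawings, the O5-H8 bond forms, C8-H8 breaks and C2-C4 breaks. C2-C8 rises to a double bond, C4-C3 rises to a double bond, and C3-O5 drops to a single bond. The six reacting atoms H8, C8, C2, C4, C3 and O5 close a ring at the transition state.

The forecaster reasoned that the hydrogen leaves a methyl group without any activation. It thought that the second product, a cumulated system carrying an enol-type hydroxyl group, would be costly to make. From this the forecaster concluded that the fragmentation should run uphill in energy, and that its barrier should lie above that of related fragmentations that deliver ordinary carbonyl compounds. The forecaster inferred that such a step would have a late transition state. It pictured the cleavage of the carbon-carbon bond as running ahead, and it expected the hydrogen to stand near the midpoint of its transfer.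

The geometry of the saddle point comes first. The calculation starts from a C2-C4 distance of 1.53 Å at the reactant end of the path and a C8-H8 distance of 1.10 Å. At the saddle point it gives 1.35 Å for O5-H8 and 1.26 Å for C8-H8 and 2.59 Å for C2-C4 at the transition state, with a single imaginary frequency of 848i cm-1. For what follows on the bonds, the charges are IAO charges and the bond orders are of Wiberg's kind, in the IAO basis, at B3LYP-D3(BJ)/def2-SVP. The calculation finds that C2-C4 has made 79% of its change in bond order at the transition state, and that C8-H8 has made 44% of its change in bond order. For the new bond to oxygen, O5-H8 has made 40% of its change in bond order. Over the whole set, the three forming and breaking bonds have made 54% of their change in bond order on average, and the calculation assigns a synchronicity of 0.77 at the transition state. As to the course of the reaction, the path runs in one stage.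

The motion at the saddle point is a separate question from the progress of the bonds. In the calculation, of the stretching of the three forming and breaking bonds in the imaginary mode, O5-H8 makes up 57%, while of the stretching of the three forming and breaking bonds in the imaginary mode, C2-C4 makes up 2%.

Now the energies, for which the level is M06-2X/def2-TZVP//B3LYP-D3(BJ)/def2-SVP in the gas phase and the energies are given in electronic energy, unless something else is named; a barrier is counted from the minimum at the reactant end of the path. The calculation gives a reaction energy of 39.6 kcal/mol in electronic energy between the minima at the two ends of the path at M06-2X/def2-TZVP//B3LYP-D3(BJ)/def2-SVP in the gas phase. For the climb, the same saddle point gives a barrier in electronic energy above the minimum at the reactant end of the path in the gas phase of 65.0 kcal/mol at B3LYP-D3(BJ)/def2-SVP, 72.8 kcal/mol at ωB97M-V/def2-TZVP and 70.6 kcal/mol at M06-2X/def2-TZVP.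

What remains is the item-by-item account. On the position of the saddle point along the path: the blind forecast that the transition state would be late does not hold: the transition state is central. On the breaking bond to hydrogen: the blind forecast of 1.38 Å for C8-H8 at the transition state came out 0.12 Å too long, which counts as a hit. On the breaking carbon-carbon bond: the forecast of 2.15 Å for C2-C4 came out 0.44 Å too short. On the height of the climb: the blind forecast of 48.0 kcal/mol for the barrier in electronic energy above the minimum at the reactant end of the path at M06-2X/def2-TZVP//B3LYP-D3(BJ)/def2-SVP in the gas phase came out 22.6 kcal/mol too low.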